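`C[C@H:5]1[CH:6]=[CH:2][CH2:7][N:4]=[N:9]1>>C/[CH:5]=[CH:6]/[CH:2]=[CH2:7].[N:4]#[N:9]`

`N#CC[C@@H:5]1[CH:6]=[CH:2][CH2:7][N:4]=[N:9]1>>N#CC/[CH:5]=[CH:6]/[CH:2]=[CH2:7].[N:4]#[N:9]`

Read from left to right, both reactions drawn here are of one class: each is a retro-Diels-Alder loss of dinitrogen from a 3,6-dihydropyridazine to a diene.

One group differs: C5 carries methyl in the methyl member and cyanomethyl in the cyanomethyl member. Each reactant is a six-membered ring of C5, C6, C2, C7, N4 and N9, with double bonds between C6 and C2 and between N4 and N9. C7 is the ring methylene. Two bonds break in both members, C5-N9 and C7-N4, and no bond forms between atoms that were apart. C5-C6 rises to a double bond. C2-C7 rises to a double bond. C6-C2 drops to a single bond. N4-N9 rises to a triple bond. The changed group sits directly on C5, an atom that loses a bond; in the cyanomethyl member a methylene links C5 to the cyano group. The products are dinitrogen, from N4 and N9, and an open-chain diene running C5, C6, C2, C7, with the group still on C5.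

A barrier means, for both members, the height above the reactant at its lowest located minimum; two barriers that lie 1.0 kcal/mol or less apart count as too close to call; one set of geometries, from B3LYP-D3(BJ)/def2-SVP, serves both levels; the barriers are told in electronic energy, in the gas phase.

At M06-2X/def2-TZVP one finds a barrier of 10.7 kcal/mol for the methyl member and of 11.8 kcal/mol for the cyanomethyl member; the methyl member's is the lower by 1.1 kcal/mol.

At ωB97M-V/def2-TZVP the barrier is 11.8 kcal/mol for the methyl member and 12.9 kcal/mol for the cyanomethyl member, a gap of 1.1 kcal/mol with the methyl member as the lower.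

The barriers move by +1.1 kcal/mol for the methyl member and by +1.1 kcal/mol for the cyanomethyl member between M06-2X/def2-TZVP and ωB97M-V/def2-TZVP; the gap, the cyanomethyl member's barrier less the methyl member's, stays at +1.1 kcal/mol: no move, to the tenth.

For the 315 pairs counted in this class, which 253 reactions make up, 1.1 kcal/mol is the median size of a barrier's move and 0.2 kcal/mol that of a gap's; eight of ten gaps move by 0.3 kcal/mol or less; where the gap is called at M06-2X/def2-TZVP, in 146 pairs, the order holds at ωB97M-V/def2-TZVP in 133, turns in none and is too close to call in 13; this pair is one of those counted.

Where a further pair of the class comes in, the gap at M06-2X/def2-TZVP carries over to ωB97M-V/def2-TZVP as it is, within 0.3 kcal/mol in eight cases of ten; a single barrier is another matter: its median move, 1.1 kcal/mol, is at least twice the gap's, 0.2 kcal/mol; these numbers leave aside how near either level comes to the truth.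

This pair's gap moves by 0.0 kcal/mol, within the 0.3 kcal/mol that eight of ten keep; the pair's order holds: the methyl member has the lower barrier at M06-2X/def2-TZVP and at ωB97M-V/def2-TZVP.

How often such an estimate holds was counted on some computed cases of the class; for further cases it may hold less often.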